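`CC(C)/[CH:6]=[S+:2]/[O-:1].C/[CH:7]=[CH:4]\C(F)(F)F`

An isopropyl group sits on C6, a methyl group on C7 and a trifluoromethyl group on C4, in the step drawn as `CC(C)/[CH:6]=[S+:2]/[O-:1].C/[CH:7]=[CH:4]\C(F)(F)F>>CC(C)[C@H:6]1[S:2][O:1][C@@H:7](C)[C@H:4]1C(F)(F)F`. As drawn, from left to right, this step is a 1,3-dipolar cycloaddition of a sulfine (a thiocarbonyl oxide) to an alkene.

In the sulfine, C6 carries one hydrogen besides the isopropyl group and is double-bonded to S2. S2 bears the formal positive charge, and O1, bonded to S2, bears the formal negative one. In the alkene, C7 and C4 share the double bond, and each carries one hydrogen besides its group.

The drawn product is a ring of five atoms. S2 stands in it between C6 and O1, C7 stands next to O1, and C4 stands between C6 and C7. The formal charges on S2 and O1 are gone, and the ring as drawn holds no double bond. The three groups keep their places: the isopropyl group on C6, the methyl group on C7, the trifluoromethyl group on C4.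

Two bonds form, C6-C4 and O1-C7. Each joins an atom of the sulfine to an atom of the alkene. C6-S2 drops to a single bond, and so does C4-C7.

The atoms to look at are C6 and C4, and O1 and C7. What follows is electronic energy at B3LYP-D3(BJ)/def2-SVP in the gas phase wherever nothing else is named, with each barrier counted from the complex of the two partners. By bond order is meant the Wiberg bond order in the IAO basis, by charge the IAO charge. In the calculation, at 4% of the stretch of the path in which the bonds change the electronic energy at B3LYP-D3(BJ)/def2-SVP in the gas phase is 5.6 kcal/mol above the complex of the two partners, with C6-C4 at 2.75 Å (bond order 0.06), O1-C7 at 2.52 Å (0.07).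

The next place to look at is the transition state. Where on the path does it lie? The transition state comes at 49% of the stretch of the path in which the bonds change. Judged by how far the bond changes have come, the transition state is early.

Its height comes next. How high does the transition state stand? The calculation finds a 14.6 kcal/mol barrier in electronic energy above the complex of the two partners at B3LYP-D3(BJ)/def2-SVP in the gas phase. Right beside it stands a 22.9 kcal/mol barrier in electronic energy above the complex of the two partners at ωB97M-V/def2-TZVP//B3LYP-D3(BJ)/def2-SVP in the gas phase.

The two new bonds are C6-C4 and O1-C7, and the question on them is one of sequence. Do they change together or one after the other? At the transition state, O1-C7 and C6-C4 are about equally far along. Along the path, C6-C4 is half changed at 58% of the stretch of the path in which the bonds change, and O1-C7 is half changed at 57% of that stretch.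

That leaves the form of the path. How many stages does it run through? The path runs in one stage.

The atoms to look at once more are C6 and C4, and O1 and C7. On the computed path, at 76% of the stretch of the path in which the bonds change the electronic energy at B3LYP-D3(BJ)/def2-SVP in the gas phase is 3.2 kcal/mol above the complex of the two partners, with C6-C4 at 2.02 Å (bond order 0.73), O1-C7 at 1.74 Å (0.73).

At 76% of that stretch the path is not yet at its end: the energy there lies 33.8 kcal/mol above the minimum at the product end of the path. For the step as drawn, the calculation finds a reaction energy in electronic energy between the minima at the two ends of the path at B3LYP-D3(BJ)/def2-SVP in the gas phase that comes to -30.6 kcal/mol. A basis as small as def2-SVP describes oxidised sulfur poorly. On the same geometries the more reliable ωB97M-V/def2-TZVP gives this step a reaction energy of -25.1 kcal/mol.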